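The bonds we have to account for all sit in the ring of `C[c:8]1[n:1][n:4][n:2](-c2cccc(-c3ccoc3)c2)[n:7]1>>C[C:8]#[N+:7][N-:2]c1cccc(-c2ccoc2)c1.[N:1]#[N:4]`. C8-N1 breaks and N2-N4 breaks. N1 and N4 leave the ring as one molecule. C8-N7 ends as the triple bond of the drawn product, and N4-N1 ends as the triple bond of dinitrogen. N2 keeps its aryl group and C8 keeps its methyl group.

As drawn, from left to right, this step is a loss of dinitrogen from a 2,5-disubstituted tetrazole to a nitrile imine.

The ring on the left has five atoms, and two of them have to go. So we put our questions on the board. How high is the saddle point on this path? When somebody quotes a barrier for it, what exactly is being quoted? How far apart do the quoted numbers stand once we change the kind of energy, or the level?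

For our bookkeeping, what follows is electronic energy at ωB97M-V/def2-TZVP on geometries from B3LYP-D3(BJ)/def2-SVP in the gas phase wherever nothing else is named, with each barrier counted from the minimum at the reactant end of the path. Our starting figure for the step is a barrier of 46.9 kcal/mol in electronic energy above the minimum at the reactant end of the path at ωB97M-V/def2-TZVP//B3LYP-D3(BJ)/def2-SVP in the gas phase.

We now walk along the kinds of energy from that bare figure, one term at a time. The first entry on that walk is a barrier of 43.2 kcal/mol in electronic energy with zero-point energy above the minimum at the reactant end of the path at ωB97M-V/def2-TZVP//B3LYP-D3(BJ)/def2-SVP in the gas phase. The next entry for the step is a barrier of 43.9 kcal/mol in enthalpy above the minimum at the reactant end of the path at ωB97M-V/def2-TZVP//B3LYP-D3(BJ)/def2-SVP in the gas phase. Then comes free energy, with every mode harmonic. We write down a barrier of 42.6 kcal/mol in free energy (harmonic, 1 atm) above the minimum at the reactant end of the path at ωB97M-V/def2-TZVP//B3LYP-D3(BJ)/def2-SVP in the gas phase. Now we change the treatment of the low modes. The board gets a barrier of 42.7 kcal/mol in free energy (low modes after Grimme, 1 atm) above the minimum at the reactant end of the path at ωB97M-V/def2-TZVP//B3LYP-D3(BJ)/def2-SVP in the gas phase.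

The standard state comes last. It is the agreed concentration of each dissolved species to which a free energy refers. Keeping the harmonic modes, the molar reference gives a barrier of 42.6 kcal/mol in free energy (harmonic, 1 M) above the minimum at the reactant end of the path at ωB97M-V/def2-TZVP//B3LYP-D3(BJ)/def2-SVP in the gas phase. With the low modes treated as before, the entry is a barrier of 42.7 kcal/mol in free energy (low modes after Grimme, 1 M) above the minimum at the reactant end of the path at ωB97M-V/def2-TZVP//B3LYP-D3(BJ)/def2-SVP in the gas phase.

Now the level of theory, with the geometries left as they are. On the geometries optimised at B3LYP-D3(BJ)/def2-SVP, the saddle point's and those of the minima on both sides, the barrier in electronic energy above the minimum at the reactant end of the path in the gas phase comes to 39.4 kcal/mol at B3LYP-D3(BJ)/def2-SVP, 38.8 kcal/mol at B3LYP-D3(BJ)/6-31G(d), 45.1 kcal/mol at M06-2X/6-311+G(d,p), 47.8 kcal/mol at PBE0-D3(BJ)/def2-SVP and 46.9 kcal/mol at ωB97M-V/def2-TZVP. Each of these we can set against the level of the geometry itself. First the other basis set with the same functional. Set against B3LYP-D3(BJ)/def2-SVP, B3LYP-D3(BJ)/6-31G(d)//B3LYP-D3(BJ)/def2-SVP moves the barrier, counted from the minimum at the reactant end of the path, by 0.6 kcal/mol, which counts as about the same, both in electronic energy in the gas phase. Then the two other functionals, one at a time. Set against B3LYP-D3(BJ)/def2-SVP, M06-2X/6-311+G(d,p)//B3LYP-D3(BJ)/def2-SVP raises the barrier, counted from the minimum at the reactant end of the path, by 5.7 kcal/mol, both in electronic energy in the gas phase. And the second of them. Set against B3LYP-D3(BJ)/def2-SVP, PBE0-D3(BJ)/def2-SVP//B3LYP-D3(BJ)/def2-SVP raises the barrier, counted from the minimum at the reactant end of the path, by 8.4 kcal/mol, both in electronic energy in the gas phase.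

That leaves the other end of the path, the nitrile imine `CC#[N+][N-]c1cccc(-c2ccoc2)c1` and dinitrogen `N#N`. Our first entry for this end is a reaction energy in electronic energy between the minima at the two ends of the path at B3LYP-D3(BJ)/def2-SVP in the gas phase that comes to 18.7 kcal/mol. Beside it stands a reaction energy in electronic energy between the minima at the two ends of the path at ωB97M-V/def2-TZVP//B3LYP-D3(BJ)/def2-SVP in the gas phase that comes to 20.4 kcal/mol.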